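What can anyone see in this molecule before any energy enters? In `c1coc(-c2cnc[c:3]([N:8]=[N+:7]=[N-:2])[n:6]2)c1` an azide group stands on C3 of a six-membered ring, its chain running N8, N7, N2. That ring holds two nitrogens. One of them, N6, is bonded directly to C3, and the ring carbon on the other side of N6 carries a furan ring. As drawn, N7 bears a formal positive charge and N2 a formal negative one. The step to examine is `c1coc(-c2cnc[c:3]([N:8]=[N+:7]=[N-:2])[n:6]2)c1>>c1coc(-c2cnc[c:3]3[n:8][n:7][n:2][n:6]23)c1`. Reading across it, the end of the chain, N2, reaches N6: N6-N2 forms, and the product `c1coc(-c2cncc3nnnn23)c1` carries no formal charges. The new ring has five members, four nitrogens and one carbon. The step drawn here, read from left to right, is an azide-tetrazole ring closure.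

A sceptic wants several things pinned down here. How high is the saddle point on the way to N6-N2? Counted from which structure, and in which kind of energy? Does the number stay put if the method is exchanged while the geometries are kept? Does a surrounding medium move it? And where does the step end, relative to where it began? One bare figure called "the barrier" answers none of these.

The convention has to come first. Here the level is ωB97M-V/def2-TZVP//B3LYP-D3(BJ)/def2-SVP in the gas phase, energies are told in electronic energy and a barrier is measured from the reactant at its lowest located minimum, save where something else is named. For the closure of N6-N2, the calculation finds a barrier of 20.8 kcal/mol above the reactant at its lowest located minimum, in electronic energy at ωB97M-V/def2-TZVP//B3LYP-D3(BJ)/def2-SVP in the gas phase.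

Does that figure belong to the molecule alone, or also to the method? With the saddle point and the minima on both sides kept as optimised at B3LYP-D3(BJ)/def2-SVP, the barrier in electronic energy above the reactant at its lowest located minimum in the gas phase comes to 21.0 kcal/mol at B3LYP-D3(BJ)/def2-SVP, 20.7 kcal/mol at B3LYP-D3(BJ)/def2-TZVP, 23.0 kcal/mol at M06-2X/6-311+G(d,p) and 20.8 kcal/mol at ωB97M-V/def2-TZVP. Two of those values call for a direct comparison with the level that supplied the geometries. Taking one, in electronic energy in the gas phase, the change from B3LYP-D3(BJ)/def2-SVP to B3LYP-D3(BJ)/def2-TZVP//B3LYP-D3(BJ)/def2-SVP moves the barrier, counted from the reactant at its lowest located minimum, by 0.3 kcal/mol: the two values count as about the same. Taking the other, in electronic energy in the gas phase, the change from B3LYP-D3(BJ)/def2-SVP to M06-2X/6-311+G(d,p)//B3LYP-D3(BJ)/def2-SVP raises the barrier, counted from the reactant at its lowest located minimum, by 2.0 kcal/mol.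

What, then, does a surrounding continuum do to the barrier? Going from the gas phase to a conductor-like polarizable continuum model of acetonitrile at B3LYP-D3(BJ)/def2-SVP, in electronic energy, moves the barrier, counted from the reactant at its lowest located minimum, by 0.7 kcal/mol: the two values count as about the same. Does a second continuum model give the same shift for the same solvent? Going from the gas phase to the SMD (solvation model based on density) continuum model of acetonitrile at B3LYP-D3(BJ)/def2-SVP, in electronic energy, lowers the barrier, counted from the reactant at its lowest located minimum, by 1.5 kcal/mol. And what of another solvent, under each model in turn? Going from the gas phase to a conductor-like polarizable continuum model of toluene at B3LYP-D3(BJ)/def2-SVP, in electronic energy, moves the barrier, counted from the reactant at its lowest located minimum, by 0.4 kcal/mol: the two values count as about the same. Going from the gas phase to the SMD (solvation model based on density) continuum model of toluene at B3LYP-D3(BJ)/def2-SVP, in electronic energy, lowers the barrier, counted from the reactant at its lowest located minimum, by 1.1 kcal/mol.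

One question remains: where does the path end, measured against its start? The step has a reaction energy that comes to -2.5 kcal/mol between the minima at the two ends of the path, in electronic energy at ωB97M-V/def2-TZVP//B3LYP-D3(BJ)/def2-SVP in the gas phase. It has a reaction energy that comes to 2.3 kcal/mol between the minima at the two ends of the path, in electronic energy at B3LYP-D3(BJ)/def2-SVP in the gas phase.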